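I start with what the forecaster could see. It had the two drawn molecules, the list of bonds that change, the method and what was asked. It had no energy, no length, no charge from the calculation.

Let me set the same scene. The reaction is `O=C1CCC[CH:4]=[C:2]1F.C[C:5](=[O:1])[O:9][OH:10]>>O=C1CCC[C@H:4]2[C@:2]1(F)[O:10]2.C[C:5]([OH:1])=[O:9]`. To name the molecules, partner A is `O=C1CCC[CH:4]=[C:2]1F`, which bears C2 and C4, and partner B is `C[C:5](=[O:1])[O:9][OH:10]`, which bears O1, H10, C5, O9 and O10. Partner A is a six-membered ring with a ketone. C2 sits next to that ketone carbon and carries the fluorine. C4 is the other end of the drawn double bond and carries a hydrogen. Partner B ends in O10, which bears H10 and is tied through O9 to C5.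

What must happen? C4-O10 forms. C2-O10 forms. That closes a three-membered ring of C2, C4 and O10. O10-O9 breaks. O10-H10 breaks and H10-O1 forms. The proton ends on the oxygen that was drawn as the carbonyl oxygen of partner B.

Now the forecast. The forecaster pictured O10 handed to both carbons while the peroxide bond stretched and the proton moved across. The forecaster reasoned that the double bond would be a poor nucleophile, since the ketone should drain it and the fluorine should pull on C2. It expected the barrier to stand above that of a plain alkyl-substituted alkene for that reason. The forecaster thought the fluorine lone pairs would feed C4, so that O10 should come closer to C4 than to C2. It expected the oxygen-oxygen bond to be stretched a good way at the saddle point. The forecaster judged that bond making and bond breaking would both be partly done, and it guessed a central transition state.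

On to the calculation. Geometry comes before energy. I look at the contact to C4, and the optimised saddle point has C4-O10 at 1.97 Å at the transition state. The forecast of 2.03 Å for C4-O10 is 0.06 Å longer than the calculated value and counts as a hit. For the other carbon, C2-O10 at the transition state, 2.09 Å, is longer than C4-O10, 1.97 Å.

Next the peroxide bond. It starts as O10-O9 at 1.43 Å at the reactant end of the path. At the top of the path I find O10-O9 at 1.87 Å at the transition state. On this stretch, the forecast of 1.89 Å for O10-O9 is 0.02 Å longer than the calculated value and counts as a hit.

What about the proton? Here H10-O1 at the transition state, 1.53 Å, is longer than O10-H10, 1.04 Å. The motion at the saddle point has a single imaginary frequency of 448i cm-1. Within it, of the stretching of the several forming and breaking bonds in the imaginary mode, O10-O9 makes up 31%, and of the stretching of the several forming and breaking bonds in the imaginary mode, O10-H10 makes up 2%.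

I want to know where the cost sits, which calls for energies. A convention is needed: what follows is electronic energy at ωB97M-V/def2-TZVP on geometries from B3LYP-D3(BJ)/def2-SVP in the gas phase wherever nothing else is named, with each barrier counted from the complex of the two partners. Splitting the climb into parts, the 2.4 kcal/mol of electronic energy to distort partner A, the 30.9 kcal/mol of electronic energy to distort partner B and the electronic interaction energy of -20.0 kcal/mol between them add up to the barrier of 13.3 kcal/mol in electronic energy above the separated molecules at B3LYP-D3(BJ)/def2-SVP in the gas phase.

Now the number that the question asked for. The calculation gives a 33.9 kcal/mol barrier in electronic energy above the complex of the two partners at ωB97M-V/def2-TZVP//B3LYP-D3(BJ)/def2-SVP in the gas phase. The blind forecast of 23.0 kcal/mol for the barrier in electronic energy above the complex of the two partners at ωB97M-V/def2-TZVP//B3LYP-D3(BJ)/def2-SVP in the gas phase lies 10.9 kcal/mol under the calculated value. Beyond the saddle point comes a reaction energy in electronic energy between the minima at the two ends of the path at ωB97M-V/def2-TZVP//B3LYP-D3(BJ)/def2-SVP in the gas phase that comes to -51.8 kcal/mol.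

One question is left. How far have the bonds come at the top? A word on the measure: charges are IAO charges and bond orders are Wiberg bond orders in the IAO basis, at B3LYP-D3(BJ)/def2-SVP. For the peroxide bond, O10-O9 has made 51% of its change in bond order at the transition state. For the contact to C4, C4-O10 has made 42% of its change in bond order. At the other carbon, C2-O10 has made 28% of its change in bond order. The proton pair: H10-O1 has made 17% of its change in bond order, and O10-H10 has made 16% of its change in bond order. Over all five, the several forming and breaking bonds have made 31% of their change in bond order on average. As to where the saddle point lies on the path, the blind forecast that the transition state would be central does not hold: this is an early transition state.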